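`C[C:6](=[O:5])[CH2:4][CH:2](C)[C-:7]=[NH2+:8]`

The forecaster thought that C7 should act as a nucleophilic carbon next to its iminium nitrogen. The reaction as drawn is `C[C:6](=[O:5])[CH2:4][CH:2](C)[C-:7]=[NH2+:8]>>C[C:6]([O:5]/[C:7]([NH2:8])=[CH:2]/C)=[CH2:4]`. In the reactant, C7 is bonded to C2, C2 to C4 and C4 to the carbonyl carbon C6, which carries O5. In the product, O5 links C6 and C7, N8 stays on C7, and C2 and C4 are no longer bonded. C7-O5 forms and C2-C4 breaks. C6-C4 and C7-C2 rise to double bonds, while C6-O5 and C7-N8 drop to single bonds.

The forecaster pictured C7 attacking O5. It reasoned that the carbonyl pi electrons would slide toward C4 and that the electrons of C2-C4 would pass into the new double bond at C7. The forecaster judged the step allowed, with five atoms in a cyclic array and six electrons moving. It argued that a charged, carbene-like reactant should release much energy on becoming a neutral enol ether and enamine. The forecaster concluded that so exothermic a step should have an early transition state. It expected C2-C4 to be stretched only modestly at that point and C7-O5 to be still long. The forecaster reasoned that a poised nucleophile and an allowed path should keep the barrier moderate. It expected some cost all the same, since a carbon-carbon sigma bond would have to break.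

The calculation locates a saddle point with a single imaginary frequency of 705i cm-1, and the path runs in one stage. Unless something else is named, an energy here is an electronic energy at ωB97M-V/def2-TZVP on geometries from B3LYP-D3(BJ)/def2-SVP in the gas phase, and a barrier is counted from the minimum at the reactant end of the path. The step as a whole has a reaction energy in electronic energy between the minima at the two ends of the path at ωB97M-V/def2-TZVP//B3LYP-D3(BJ)/def2-SVP in the gas phase that comes to -12.5 kcal/mol. The climb to the saddle point comes to a 54.5 kcal/mol barrier in electronic energy above the minimum at the reactant end of the path at ωB97M-V/def2-TZVP//B3LYP-D3(BJ)/def2-SVP in the gas phase. The blind forecast of 18.0 kcal/mol for the barrier in electronic energy above the minimum at the reactant end of the path at ωB97M-V/def2-TZVP//B3LYP-D3(BJ)/def2-SVP in the gas phase came out 36.5 kcal/mol too low.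

Now the geometry of the new bond, which offers a C7-O5 distance of 1.38 Å at the product end of the path and a C7-O5 distance of 1.68 Å at the transition state. The forecast of 2.00 Å for C7-O5 came out 0.32 Å too long. The carbon-carbon bond of the chain shows a C2-C4 distance of 1.54 Å at the reactant end of the path and a C2-C4 distance of 1.98 Å at the transition state. The forecast of 2.05 Å for C2-C4 came out 0.07 Å too long, which counts as a hit. In the motion across the saddle point, of the stretching of the two forming and breaking bonds in the imaginary mode, C2-C4 makes up 78%.

The electronic picture comes next, and the bond orders are of Wiberg's kind, in the IAO basis and the charges are IAO charges, at B3LYP-D3(BJ)/def2-SVP. One carbon of the chain appears as C4 with a charge of -0.28 e at the reactant end of the path, then as C4 with a charge of -0.41 e at the transition state. The carbon bearing nitrogen appears as C7 with a charge of -0.18 e at the reactant end of the path, then as C7 with a charge of -0.01 e at the transition state. The bonds that define the step have a C7-O5 bond order of 0.63 and a C2-C4 bond order of 0.54. Around C7 the structure has a C7-N8 bond order of 1.26 and a C7-C2 bond order of 1.33. Around C6 it has a C6-O5 bond order of 1.42 and a C6-C4 bond order of 1.28. Measured along the change in bond order, C7-O5 has covered 65% of the way to its product bond order, and C2-C4 has covered 45% of the way to its product bond order. On average the two forming and breaking bonds stand at 55% of their change in bond order, with a synchronicity of 0.82 at the transition state. As for the look of the transition state, the blind forecast that the transition state would be early does not hold: the transition state is central.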